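Look at the two molecules as drawn before you think about any energy. The first is `CC(=O)[CH:6]=[N+:7]=[N-:5]`: C6 bears a hydrogen and an acetyl group and is joined to N7, which is joined to the terminal N5. The second is `CC(=O)N[C:4](C)=[CH2:1]`: C1 is a methylene end, and C4 bears a methyl group and the nitrogen of an acetamide group. What has to happen? C6-C1 forms and N5-C4 forms, giving the ring of `CC(=O)N[C@:4]1(C)[N:5]=[N:7][C@H:6](C(C)=O)[CH2:1]1`. At the transition state the reacting atoms make a ring of five atoms, with the carbonyl of the acetyl group on C6 turned s-trans to the C6-N7 bond.

How high would you put the climb from the structures alone? The forecaster reasoned that the acetyl group makes C6 electrophilic (probably a mistake, since that carbon remains the nucleophilic end of the diazo group) and that C1 is the nucleophilic end of the alkene. On that premise, it reasoned that this pairing should ease the climb. It also expected the methyl group and the amide nitrogen on C4 to add to the cost, along with lost conjugation of the amide into the alkene. For the reaction energy, the forecaster reasoned that trading two pi bonds for two sigma bonds should release much energy. It thought that some of that would be lost with the acetyl group's conjugation to the dipole and at the quaternary centre.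

Now a convention, said once: the level is ωB97M-V/def2-TZVP//B3LYP-D3(BJ)/def2-SVP in the gas phase and the energies are given in electronic energy, unless something else is named; a barrier is counted from the separated molecules. For this saddle point the calculation gives a barrier of 19.1 kcal/mol in electronic energy above the separated molecules at ωB97M-V/def2-TZVP//B3LYP-D3(BJ)/def2-SVP in the gas phase. On the barrier, the blind forecast of 17.0 kcal/mol for the barrier in electronic energy above the separated molecules at ωB97M-V/def2-TZVP//B3LYP-D3(BJ)/def2-SVP in the gas phase came out 2.1 kcal/mol too low. The two sides of the step are separated by a reaction energy of -35.9 kcal/mol in electronic energy between the separate, relaxed molecules of the two sides at ωB97M-V/def2-TZVP//B3LYP-D3(BJ)/def2-SVP in the gas phase. The blind forecast of -32.0 kcal/mol for the reaction energy in electronic energy between the separate, relaxed molecules of the two sides at ωB97M-V/def2-TZVP//B3LYP-D3(BJ)/def2-SVP in the gas phase came out 3.9 kcal/mol too high.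

From where else can you count? The two partners form a complex, and from that zero you get a barrier of 25.8 kcal/mol in electronic energy above the complex of the two partners at ωB97M-V/def2-TZVP//B3LYP-D3(BJ)/def2-SVP in the gas phase. At the level of the geometry, counted from the complex of the two partners the barrier in electronic energy at B3LYP-D3(BJ)/def2-SVP in the gas phase is 8.6 kcal/mol higher than counted from the separated molecules. One caution: in a basis of this size each partner borrows the other's basis functions once the two are close, which lowers the complex and the transition state by a few kcal/mol against the separated molecules (basis-set superposition).

What do other levels make of the same geometries? Side by side, with the saddle point and the minima on both sides kept as optimised at B3LYP-D3(BJ)/def2-SVP, the barrier in electronic energy above the separated molecules in the gas phase comes to 14.1 kcal/mol at B3LYP-D3(BJ)/def2-SVP, 21.6 kcal/mol at B3LYP/6-31G(d), 18.3 kcal/mol at M06-2X/6-311+G(d,p) and 19.1 kcal/mol at ωB97M-V/def2-TZVP. Against the geometry's own level, going from B3LYP-D3(BJ)/def2-SVP to B3LYP/6-31G(d)//B3LYP-D3(BJ)/def2-SVP, in electronic energy in the gas phase, raises the barrier, counted from the separated molecules, by 7.5 kcal/mol. Likewise, going from B3LYP-D3(BJ)/def2-SVP to M06-2X/6-311+G(d,p)//B3LYP-D3(BJ)/def2-SVP, in electronic energy in the gas phase, raises the barrier, counted from the separated molecules, by 4.2 kcal/mol.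

Last come the media. For acetonitrile, going from the gas phase to the SMD (solvation model based on density) continuum model of acetonitrile at B3LYP-D3(BJ)/def2-SVP, in electronic energy, raises the barrier, counted from the separated molecules, by 1.8 kcal/mol. For toluene, going from the gas phase to the SMD (solvation model based on density) continuum model of toluene at B3LYP-D3(BJ)/def2-SVP, in electronic energy, raises the barrier, counted from the separated molecules, by 1.2 kcal/mol.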